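In `CCC[C:3]1=[C:5](OC)[C@H:8]2CC[C@@H:6]1[C:7]2=[O:9]>>CCC[C:3]1=[CH:6]CC[CH:8]=[C:5]1OC.[C-:7]#[O+:9]` the bonds that have to break are C8-C7 and C6-C7, and no bond forms between atoms that were apart. Both links of C7 to the ring are cut, and C7 departs with O9 as carbon monoxide.

The step drawn here, read from left to right, is a cheletropic loss of carbon monoxide from a cyclic ketone to a diene.

What surrounds the reacting atoms? C7 is the carbonyl carbon, a one-carbon bridge between C8 and C6. C8 and C6 each carry one hydrogen, and a chain of two methylene groups also links them. C8 is bonded to C5, which bears the methoxy group. C6 is bonded to C3, which bears the propyl group. C5 and C3 share the ring double bond of the reactant. In the product C5-C3 drops to a single bond, while C8-C5 and C3-C6 rise to double bonds and C7-O9 rises to a triple bond. Two questions stand open. How evenly do C8-C7 and C6-C7 stretch, with different groups on the two sides of the ring? And does the double bond shift in the same step?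

How far apart are the atoms at the saddle point? The reactant has C8-C7 at 1.55 Å at the reactant end of the path and C6-C7 at 1.54 Å. The transition state, with a single imaginary frequency of 502i cm-1, has lengths of 2.10 Å for C8-C7 and 2.04 Å for C6-C7 at the transition state. How is the motion shared between the two bonds? C8-C7 makes up 41% of the stretching of the two breaking bonds in the imaginary mode, and C6-C7 makes up 59% of the stretching of the two breaking bonds in the imaginary mode.

Distances alone leave open how much of each bond remains. Bond orders are Wiberg bond orders in the IAO basis and charges are IAO charges, at B3LYP-D3(BJ)/def2-SVP. How far has each bond travelled? C8-C7 has covered 57% of the way to its product bond order at the transition state, and C6-C7 has covered 53% of the way to its product bond order. The bond order of C8-C7 at the transition state, 0.40, and that of C6-C7, 0.43, are about the same. On average the two breaking bonds stand at 55% of their change in bond order at the transition state, and the step has a synchronicity of 0.97 at the transition state.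

Where does this point lie between reactant and product, and how many stages does the path have? The saddle point is central, and the path has a single stage.

What has happened in the ring by then? The saddle point has C8-C5 with a bond order of 1.33 at the transition state and C3-C6 with a bond order of 1.35, beside C5-C3 with a bond order of 1.31. The departing carbonyl shows C7-O9 with a bond order of 2.18. And what of the charge on the departing carbon? The calculation places 0.40 e on C7 at the reactant end of the path and 0.18 e on C7 at the transition state.

How high is the climb to this point? Unless the sentence names something else, read every energy as enthalpy at ωB97M-V/def2-TZVP on geometries from B3LYP-D3(BJ)/def2-SVP in the gas phase and every barrier as measured from the reactant at its lowest located minimum. The calculation gives a 35.7 kcal/mol barrier at ωB97M-V/def2-TZVP//B3LYP-D3(BJ)/def2-SVP in the gas phase, in enthalpy, above the reactant at its lowest located minimum. And where does the step end? It closes with a reaction energy of 2.3 kcal/mol at ωB97M-V/def2-TZVP//B3LYP-D3(BJ)/def2-SVP in the gas phase, in enthalpy, between the separate, relaxed molecules of the two sides.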